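Read from its structures, the step as drawn is `Cl[C:2]1=[CH:3][CH:1]=[CH:6]C1.N#C[C:5]#[CH:9]>>N#C[C:5]1=[CH:9][C@:2]2(Cl)C[C@H:6]1[CH:1]=[CH:3]2`. As drawn, from left to right, this step is a Diels-Alder reaction with an alkyne as the dienophile. The diene `Cl[C:2]1=[CH:3][CH:1]=[CH:6]C1` is a five-membered carbon ring with a chlorine atom on C2, one end of the diene unit; the other end, C6, bears a hydrogen atom, and a methylene carbon joins these two ends. Within the diene unit, C2 is double-bonded to C3, C3 is single-bonded to C1, and C1 is double-bonded to C6. The alkyne `[CH:9]#[C:5]C#N` has its triple bond between C5, which bears the cyano group, and C9, which bears a hydrogen atom. The product `N#C[C:5]1=[CH:9][C@@:2]2(Cl)[CH:3]=[CH:1][C@@H:6]1C2` is one bicyclic molecule: a six-membered ring bridged by the methylene carbon. Two bonds form. C2-C9 forms between the chlorine-bearing carbon and the hydrogen-bearing alkyne carbon, and C6-C5 forms between the other diene end and the cyano-bearing carbon. No bond breaks. C2-C3 drops to a single bond, C1-C6 drops to a single bond, and C3-C1 rises to a double bond. C9-C5 is drawn as a double bond on the product side. C2 and C6 are the bridgehead atoms; the chlorine atom stands on C2, and the cyano group stands on C5, beside C6. The energies are electronic, in the gas phase; both levels are run on one set of geometries, from B3LYP-D3(BJ)/def2-SVP; a reaction energy is the difference between the separate, relaxed molecules of the two sides. At M06-2X/def2-TZVP this step's reaction energy is -35.4 kcal/mol; at ωB97M-V/def2-TZVP it is -40.0 kcal/mol: a shift of -4.6 kcal/mol. Among the 121 steps counted for this class, the same change of level shifts the reaction energy by -4.1 kcal/mol in the median, by -5.1 kcal/mol to -3.3 kcal/mol in eight of ten; this step is among those counted and lies inside that span. With a further step of this class in hand, the estimate of the reaction energy at ωB97M-V/def2-TZVP is the value at M06-2X/def2-TZVP less 4.1 kcal/mol, allowing 1.0 kcal/mol (how far that span reaches from its median); the margin is on the shift between the two levels alone, not on how accurate either level is. For this step the rule yields -35.4 kcal/mol less 4.1 kcal/mol, that is -39.5 kcal/mol, where ωB97M-V/def2-TZVP gives -40.0 kcal/mol; the difference, 0.5 kcal/mol, is inside the margin.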